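`C[C@@H]1[C@@H]([N+](=O)[O-])[C@@H:5]2[N:9]=[N:2][C@@:1]1(C)[N:4]=[N:7]2>>C[C@@H]1[C@@H]([N+](=O)[O-])[CH:5]=[N:9][N:2]=[C:1]1C.[N:7]#[N:4]`

`C[C@@H]1[C@@H](CO)[C@@H:5]2[N:9]=[N:2][C@@:1]1(C)[N:4]=[N:7]2>>C[C@@H]1[C@@H](CO)[CH:5]=[N:9][N:2]=[C:1]1C.[N:7]#[N:4]`

Each of the two reactions drawn here, read from left to right, is a retro-Diels-Alder loss of dinitrogen from the bridged adduct of an azine and an alkene or allene.

What stays the same in both reactions is the cage and what happens to it. Each reactant has eight ring atoms, four carbons and four nitrogens, arranged as three bridges of two atoms between two bridgehead carbons. C1 is the bridgehead with a methyl group, and C5 is the bridgehead with a hydrogen. One bridge is the doubly bonded nitrogen pair N9 and N2, a second is the doubly bonded nitrogen pair N4 and N7, and the third is a pair of unlabelled ring carbons. Two bonds break, C1-N4 and N7-C5, and none forms. N4-N7 rises to a triple bond, and that pair comes away as dinitrogen. In the remaining ring, C1-N2 and C5-N9 each rise to a double bond, and N9-N2 drops to a single bond. The one change between the two reactions is the group on the ring carbon bonded to C5: a nitro group in the nitro member, a hydroxymethyl group in the hydroxymethyl member. That carbon keeps all its bonds and stands next to C5, a reacting atom. The other unlabelled carbon, bonded to C1, carries a methyl group in both. Besides dinitrogen, each member gives a six-membered ring with two adjacent nitrogens.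

One set of geometries, from B3LYP-D3(BJ)/def2-SVP, serves both kinds of energy, and the harmonic frequencies come from there too; the barriers are given at B3LYP-D3(BJ)/def2-SVP, in the gas phase, all of them; for either member a barrier is the height above the reactant at its lowest located minimum; two barriers that lie 1.0 kcal/mol or less apart count as too close to call; the free energies are for 298.15 K, each molecule taken as an ideal gas at 1 atm.

The barriers in electronic energy are 8.6 kcal/mol for the nitro member and 11.6 kcal/mol for the hydroxymethyl member: the two lie 3.0 kcal/mol apart, and the nitro member has the lower barrier.

For the nitro member the barrier in free energy is 6.7 kcal/mol, for the hydroxymethyl member it is 9.2 kcal/mol; between the two lies a gap of 2.5 kcal/mol, the nitro member being the lower.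

The change from electronic energy to free energy moves the nitro member's barrier by -1.9 kcal/mol and the hydroxymethyl member's by -2.4 kcal/mol; the hydroxymethyl member's barrier less the nitro member's makes a gap of +3.0 kcal/mol before the change and of +2.5 kcal/mol after, a move of 0.5 kcal/mol.

For the 416 pairs counted in this class, which 385 reactions make up, a gap moves by 0.1 kcal/mol in the median where a barrier moves by 2.2 kcal/mol (sizes alone), and by 0.3 kcal/mol or less in eight pairs of ten; where the gap is called in electronic energy, in 71 pairs, the order holds in free energy in 44, turns in none and is too close to call in 27; the class's count takes in this pair too.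

As for a further pair of this class, the gap in electronic energy carries over to free energy as it is, within 0.3 kcal/mol in eight cases of ten; against a gap's 0.1 kcal/mol, a barrier's own median move is 2.2 kcal/mol: twice as much or more; what is counted is what the change of the kind of energy does to a pair's gap, not the error of the harmonic treatment.

Here the gap moves by 0.5 kcal/mol, which is beyond the allowance of 0.3 kcal/mol; the order of the two holds, with the nitro member the lower in electronic energy as in free energy.

How often such an estimate holds was counted on some computed cases of the class; for further cases it may hold less often.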